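In `C[N:6]=[N+:4]=[N-:3].CC[C:1]#[C:9]C(=O)OC>>CC[c:1]1[n:6](C)[n:4][n:3][c:9]1C(=O)OC`, a methyl group sits on N6, the end nitrogen of the azide, while the alkyne bears an ethyl group on C1 and a methyl ester group on C9. As drawn, from left to right, this step is a 1,3-dipolar cycloaddition of an azide to an alkyne. The azide `C[N:6]=[N+:4]=[N-:3]` is a chain of three nitrogen atoms, N6, N4 and N3, with its methyl carbon bonded to N6. N4 carries the formal positive charge and N3 the formal negative charge, and N3 bears no substituent. N6-N4 and N4-N3 are both drawn as double bonds. The alkyne `CC[C:1]#[C:9]C(=O)OC` has a carbon-carbon triple bond, C1-C9, and neither of its two carbons bears a hydrogen. The ethyl group is joined to C1 through its methylene carbon. The ester group is joined to C9 through its carbonyl carbon, which also bears a doubly bonded oxygen and a methoxy group. The two ends of the azide differ, as do the two ends of the alkyne, and the drawn reaction pairs N6 with C1 and N3 with C9. Two bonds form, N6-C1 and N3-C9. C1-C9 is no longer drawn as a triple bond in the product, and N6-N4 and N4-N3 are no longer drawn as the double bonds of the azide. The product `CC[c:1]1[c:9](C(=O)OC)[n:3][n:4][n:6]1C` has a new ring of five atoms: C1, N6, N4, N3 and C9. In that ring, N6 bears the methyl group, C1 the ethyl group and C9 the ester group, while N4 and N3 bear no substituent. Barriers from the separated molecules, in electronic energy, in the gas phase, on geometries optimised at B3LYP-D3(BJ)/def2-SVP. At B3LYP-D3(BJ)/def2-SVP this step's barrier is 13.0 kcal/mol, at B3LYP-D3(BJ)/def2-TZVP 16.5 kcal/mol: a move by +3.5 kcal/mol. Its class, 125 steps computed alike, has a median of +3.6 kcal/mol for that change, with eight of ten from +3.0 kcal/mol to +4.8 kcal/mol: this step lies inside that span. Add the class's median to a barrier at B3LYP-D3(BJ)/def2-SVP: in eight of ten or more of these steps the sum lay within 1.2 kcal/mol of the barrier at B3LYP-D3(BJ)/def2-TZVP; on a next step of the class allow for as much. For this step too the sum came within the allowance: 16.6 kcal/mol, 0.1 kcal/mol from its barrier at B3LYP-D3(BJ)/def2-TZVP.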